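Student: What should I look at in this step between the substrate and the allyl bromide?

Tutor: Here is a pointed question to begin with: how stretched are the two reacting bonds at the transition state, and how high does that saddle point stand? Take the drawing as our guide: `c1cc(-c2ccccc2F)oc1C[N:5]1[C@H](c2ccc(OC)cc2)CCC1.[CH2:1]([Br:2])C=C>>C=C[CH2:1][N@@+:5]1(Cc2ccc(-c3ccccc3F)o2)CCC[C@H]1c1ccc(OC)cc1.[Br-:2]`

The drawing shows a substitution of halide by a tertiary amine.

Read the left side slowly. N5 belongs to a five-membered ring and carries three carbon groups. Two of them are ring carbons, and one of those ring carbons bears a para-methoxyphenyl group. The third is a methylene linked to a furan ring, which in turn carries a fluorophenyl group. In the allyl bromide, C1 is a methylene bonded to Br2 and to the vinyl group. On the right, N5 bears four carbon groups and a formal positive charge, and bromide stands alone as an anion. Two bonds change: N5-C1 forms and C1-Br2 breaks.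

That raises three questions. What are the lengths of these bonds at the transition state? Which partner gives up charge? What is the barrier?

Take the lengths in three pictures. The reactant has C1-Br2 at 1.97 Å in the path's first minimum. The optimised saddle point has 1.99 Å for N5-C1 and 2.60 Å for C1-Br2 in the transition structure. In the product, the calculation gives N5-C1 measuring 1.52 Å at the path's end.

Lengths are one measure, and bond orders are another. Here bond orders (Wiberg) and charges come from GFN2-xTB. The saddle point carries N5-C1 with a bond order of 0.36 at the saddle and C1-Br2 with a bond order of 0.43.

Now look at the two partners in that same picture. The substrate has given up charge at the saddle point, and the allyl bromide has taken up charge at the transition state.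

Only the height remains.

Energies and coordinates stem from a neural network potential, OrbMol v2.

For this last number, gas-phase electronic energy is meant, counted from the separate molecules, where nothing else is named. This step has a barrier of 17.2 kcal/mol. One starting conformer lies behind the barrier. The potential was trained to match ωB97M-V with def2-TZVPD.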